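What has to happen to the bonds? In `C[C:5](O)=[O:4].N=[C:6]=[O:8]>>C[C:5]1(O)[O:8][C:6](=N)[O:4]1` two new bonds are needed: C5-O8 forms, and O4-C6 forms. C5 is the carbonyl carbon of `C[C:5](=[O:4])O` and O4 its carbonyl oxygen; C6 and O8 are the carbon and the oxygen of `N=[C:6]=[O:8]`. The double bond C5-O4 drops to a single bond, and C6-O8 drops to a single bond likewise. No bond breaks outright. The product `C[C:5]1(O)[O:8][C:6](=N)[O:4]1` keeps the methyl and hydroxyl groups on C5 and the imine nitrogen on C6. At the saddle point the reacting atoms C5, O8, C6 and O4 form a ring of four atoms.

A sceptic asks at once what a barrier for this step is worth as a number. From where is it counted, in which kind of energy, and at which level was the geometry found? The convention comes before any value: barriers are counted from the separated molecules; unless something else is named they are given in electronic energy, in the gas phase, at B3LYP-D3(BJ)/def2-SVP.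

How high is the climb at the geometry's own level? The saddle point stands at a barrier in electronic energy above the separated molecules at B3LYP-D3(BJ)/def2-SVP in the gas phase that comes to 40.3 kcal/mol.

That is one level. What do the other levels give on the same set of optimised structures, and how much does the number move? A single point on each structure yields a barrier in electronic energy above the separated molecules at M06-2X/def2-TZVP//B3LYP-D3(BJ)/def2-SVP in the gas phase that comes to 42.5 kcal/mol. The same treatment at the third level leads to a barrier in electronic energy above the separated molecules at ωB97M-V/def2-TZVP//B3LYP-D3(BJ)/def2-SVP in the gas phase that comes to 41.0 kcal/mol.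

Now the shifts against the geometry's own level, in the same order. For this step, going from B3LYP-D3(BJ)/def2-SVP to M06-2X/def2-TZVP//B3LYP-D3(BJ)/def2-SVP, in electronic energy in the gas phase, raises the barrier, counted from the separated molecules, by 2.1 kcal/mol. As for the remaining level, going from B3LYP-D3(BJ)/def2-SVP to ωB97M-V/def2-TZVP//B3LYP-D3(BJ)/def2-SVP, in electronic energy in the gas phase, moves the barrier, counted from the separated molecules, by 0.7 kcal/mol, which counts as about the same.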